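Start at the reactant end of the path, before any bond has started to change. The reaction as drawn is `[CH:4]#[N+:8][CH2-:7].C/[CH:6]=[N:9]/C>>C[C@H:6]1[CH:4]=[N:8][CH2:7][N:9]1C`. The step drawn here, read from left to right, is a 1,3-dipolar cycloaddition of a nitrile ylide to an imine.

The nitrile ylide is `[CH:4]#[N+:8][CH2-:7]`, a chain of three heavy atoms: C4, N8 and C7. C4 carries one hydrogen and is tied to N8 by a triple bond. N8 bears the formal positive charge and has nothing on it apart from its two carbon neighbours. C7 is a methylene end, with two hydrogens and the formal negative charge, joined to N8 by a single bond as drawn.

The imine is `C/[CH:6]=[N:9]/C`. Its double bond joins C6 to N9. C6 carries a methyl group and one hydrogen, and N9 carries a methyl group. As drawn, these two methyl groups stand on opposite sides of the double bond. They are the only substituents in the step other than hydrogen, and both belong to the imine. There is no ester, aryl or cyano group anywhere in either molecule.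

Now the bonds. Two new bonds close a ring. C4-C6 forms, joining the hydrogen-bearing end of the ylide to the methyl-bearing carbon of the imine. C7-N9 forms, joining the methylene end of the ylide to the imine nitrogen. C6-N9 drops to a single bond. The link between N8 and C7 is drawn single on both sides of the arrow. Nothing comes apart in this step: every atom stays attached to the neighbours it started with.

The product is `C[C@H:6]1[CH:4]=[N:8][CH2:7][N:9]1C`, a five-membered ring of C4, C6, N9, C7 and N8. In it C4 and N8 are joined by a double bond, where the ylide had a triple bond, and both formal charges have gone. C7 sits between the two nitrogens as a methylene link. C6 keeps its methyl group and its hydrogen, has C4 and N9 as ring neighbours, and is drawn as a stereocentre of one configuration. N9 keeps its methyl group and now has three single bonds. The ring's double bond is a new carbon-nitrogen double bond, between C4 and N8.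

A bond's progress is the share made of its change in Wiberg bond order from end to end of the path; the energies, electronic, in the gas phase, at B3LYP-D3(BJ)/def2-SVP, count from the complex of the two partners. 11.5 kcal/mol up to the saddle point, -54.3 kcal/mol from end to end of the path. The saddle point has C4-C6 at 2.35 Å (bond order 0.27) and C7-N9 at 2.25 Å (bond order 0.27). On the mean the two forming bonds have come 27% of their way at the saddle point; the 31 steps of its class computed alike show a median of 26%, eight of ten between 25% and 27%: this step lies at the upper edge of that span, within a point of its end. Up to a reaction energy of -57.1 kcal/mol, their median, these steps make up the more downhill half, with saddle points at a median of 26%; the other half at 27%: within a point of each other: in this class the two halves do not part; this step is of the less downhill half. From class to class: of the 154 classes computed alike, the third whose median reaction energies are the most downhill (-108.0 kcal/mol to -35.0 kcal/mol) has its classes' saddle points at a median of 26%, the middle third 39%, the third at the uphill end (-10.0 kcal/mol to +38.3 kcal/mol) 51%; this step's class, at -57.1 kcal/mol, is of the first third; for related steps textbooks know this direction, the more downhill the earlier the saddle point, as the Hammond postulate. On a next step of this step's class allow for one point to either side of the class's median: eight of ten or more of its steps lie within that.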